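`C/[C:1]([C:8](N)=[C:6]=O)=[CH:9]/N`

A methyl group sits on C1, an amino group on C8 and a second amino group, with one hydrogen, on C9, while C6 bears only its oxygen: `C/[C:1]([C:8](N)=[C:6]=O)=[CH:9]/N>>C[C:1]1=[C:8](N)[C:6](=O)[C@H:9]1N`. Sorted by what happens to the bonds, this step stands with steps that start from one molecule, from a public data set, recomputed alike, in which likewise a carbon-carbon bond forms, a carbon-carbon single bond becomes a double bond and two carbon-carbon double bonds become single bonds. The class takes in which changing bonds share an atom and leaves out all else in a structure; in size the members go up to 10 non-hydrogen atoms. The reactant is a vinylketene, an open chain of four carbons in which the alkene C1-C9 is attached through C1 to the ketene carbon C8, with C6 as the central ketene carbon. The chain ends are C9 and C6, and C9-C6 forms as the one new bond between them. C8-C6 drops to a single bond, C8-C1 rises to a double bond and C1-C9 drops to a single bond. The product is a cyclobutenone, a four-membered carbon ring with its double bond between the methyl-bearing and the amino-bearing carbons. C6 is now a ketone carbon inside the ring, and C9 is a stereocentre that bears the amino group and a hydrogen, drawn with one defined configuration. The geometries come from B3LYP-D3(BJ)/def2-SVP; the barriers, electronic energies in the gas phase, count from the minimum at the reactant end of the path. This step's barrier is 30.0 kcal/mol at M06-2X/def2-TZVP and 28.5 kcal/mol at ωB97M-V/def2-TZVP: it moves by -1.5 kcal/mol. In its class, 388 steps computed alike, the same change comes to -1.5 kcal/mol in the median and to between -1.9 kcal/mol and -1.1 kcal/mol in eight of ten: this step lies inside that span. With the median of the class added, the barrier at M06-2X/def2-TZVP met the one at ωB97M-V/def2-TZVP within 0.4 kcal/mol in eight of ten or more of the counted steps; the same sum and allowance serve for a next step computed alike. With nothing added this step's barriers at M06-2X/def2-TZVP and at ωB97M-V/def2-TZVP lie 1.5 kcal/mol apart; once the median is added the distance is 0.0 kcal/mol (the sum: 28.5 kcal/mol): within the allowance. The 388 steps counted include this step.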